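Take the groups around the reacting atoms in the reaction as drawn: `FC(F)(F)C(F)(F)[C:1]#[C:6][CH2:3][O:5][CH:9]=[CH2:4]>>FC(F)(F)C(F)(F)[C:1]([CH2:4][CH:9]=[O:5])=[C:6]=[CH2:3]`. Look at the reactant. A pentafluoroethyl group sits on C1, one end of the alkyne, and C6, the other end, carries the methylene carbon C3. C3 is bonded to the oxygen O5. O5 carries a vinyl group, with C9 as the carbon bonded to oxygen and C4 as the terminal methylene. What do you have, then? An ether oxygen between a propargylic carbon and a vinyl carbon. Count along the chain from C4: C9, O5, C3, C6, C1. That is six atoms in a row, with a carbon-carbon double bond at one end, a triple bond at the other, and the single bond O5-C3 in the middle.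

Now look at the product. Which bonds must change? C4 is bonded to C1 there, so C4-C1 forms. O5 has parted from C3, so O5-C3 breaks. O5 is now an aldehyde oxygen on C9, so C9-O5 rises to a double bond and C4-C9 drops to a single bond. At the other end, C3-C6 rises to a double bond and C6-C1 drops to a double bond, which leaves C1, C6 and C3 as an allene. The pentafluoroethyl group stays on C1, and C1 now also carries the arm of C4 and C9 that ends in the aldehyde.

What does the step look like at its top? At the transition state the reacting atoms form a ring of six atoms. How high is that top?

Energies are electronic, at B3LYP-D3(BJ)/def2-SVP; the barrier is counted from the minimum at the reactant end of the path; each number in a solvent rests on single points at the gas-phase geometries and is set against the gas phase; 0.5 kcal/mol or less counts as about the same. The calculation finds a barrier of 24.1 kcal/mol in the gas phase. In the conductor-like model acetonitrile lowers the barrier by 1.1 kcal/mol and toluene lowers it by 0.6 kcal/mol. In SMD acetonitrile lowers the barrier by 1.9 kcal/mol and toluene lowers it by 1.2 kcal/mol. The two continuum models part most for acetonitrile: SMD gives a barrier 0.8 kcal/mol lower than the conductor-like model. Charges are IAO charges. The labelled atoms are the alkyne carbons C1 and C6, the methylene carbon C3, the ether oxygen O5 and the vinyl carbons C9 and C4, and at them C4-C1 forms, O5-C3 breaks, C9-O5 and C3-C6 rise to double bonds, C4-C9 drops to a single bond and C6-C1 drops to a double bond. The labelled atoms bear 0.13 e more charge, whatever its sign, at the transition state than at the reactant end of the path. Take 100 steps computed alike whose labelled atoms bear over 0.10 e more charge, signs aside, at the transition state: acetonitrile in the conductor-like model lowers the barrier in 64 of them, leaves it about the same in 20 and raises it in 16; this step is among the 64 with the lower barrier; in SMD acetonitrile lowers this step's barrier.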